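`CC(C)/[CH:1]=[S+:5]/[O-:9].C/[CH:3]=[CH:4]/CC#N`

The ring of reacting atoms at the saddle point of this step has five members, C1, S5, O9, C4 and C3, and the reaction as drawn shows where each of them comes from: `CC(C)/[CH:1]=[S+:5]/[O-:9].C/[CH:3]=[CH:4]/CC#N>>CC(C)[C@H:1]1[S:5][O:9][C@@H:4](CC#N)[C@@H:3]1C`. In the first reactant, C1 carries the isopropyl group and a double bond to S5, and S5, with a formal positive charge, carries O9, with a formal negative charge. In the second reactant, C3 and C4 share the double bond; C3 bears the methyl group, and C4 bears a methylene group that ends in the cyano group. Two bonds form, C1-C3 and O9-C4. C1-S5 drops to a single bond, and C3-C4 drops to a single bond. The drawn product is a ring of five atoms in which S5 lies between C1 and O9. As drawn, from left to right, this step is a 1,3-dipolar cycloaddition of a sulfine (a thiocarbonyl oxide) to an alkene. This sulfine has two forms, and this step starts from the one with the larger group on carbon across from the oxygen; its barrier and reaction energy count from that form alone.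

The saddle point, which is the exo one with the methyl group as reference, and the minima on both sides were optimised at B3LYP-D3(BJ)/def2-SVP in the gas phase. Every other level named here is a single point on those geometries. How high is the barrier of this step, and how far does the number differ from level to level on the same structures?

Throughout, energies are given in electronic energy at B3LYP-D3(BJ)/def2-SVP in the gas phase and a barrier is counted from the separated molecules, unless something else is named. The calculation finds a barrier that comes to 8.1 kcal/mol above the separated molecules, in electronic energy at B3LYP-D3(BJ)/def2-SVP in the gas phase. With the dispersion term left out, the same geometries show a barrier that comes to 18.9 kcal/mol above the separated molecules, in electronic energy at B3LYP/def2-SVP//B3LYP-D3(BJ)/def2-SVP in the gas phase. A change of basis set brings a barrier that comes to 16.8 kcal/mol above the separated molecules, in electronic energy at B3LYP-D3(BJ)/def2-TZVP//B3LYP-D3(BJ)/def2-SVP in the gas phase. Turning to another functional, with its own basis set, the same geometries yield a barrier that comes to 13.3 kcal/mol above the separated molecules, in electronic energy at M06-2X/6-311+G(d,p)//B3LYP-D3(BJ)/def2-SVP in the gas phase. The remaining level yields a barrier that comes to 7.8 kcal/mol above the separated molecules, in electronic energy at PBE0-D3(BJ)/def2-SVP//B3LYP-D3(BJ)/def2-SVP in the gas phase.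

And the other end of the step, the ring on the right? The level of the geometry places it at a -46.2 kcal/mol reaction energy between the separate, relaxed molecules of the two sides, in electronic energy at B3LYP-D3(BJ)/def2-SVP in the gas phase. With the dispersion term left out, the figure is a -35.6 kcal/mol reaction energy between the separate, relaxed molecules of the two sides, in electronic energy at B3LYP/def2-SVP//B3LYP-D3(BJ)/def2-SVP in the gas phase. The change of basis set brings a -27.5 kcal/mol reaction energy between the separate, relaxed molecules of the two sides, in electronic energy at B3LYP-D3(BJ)/def2-TZVP//B3LYP-D3(BJ)/def2-SVP in the gas phase. The next functional returns a -48.6 kcal/mol reaction energy between the separate, relaxed molecules of the two sides, in electronic energy at M06-2X/6-311+G(d,p)//B3LYP-D3(BJ)/def2-SVP in the gas phase. The remaining level returns a -53.0 kcal/mol reaction energy between the separate, relaxed molecules of the two sides, in electronic energy at PBE0-D3(BJ)/def2-SVP//B3LYP-D3(BJ)/def2-SVP in the gas phase.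

How far, then, does each barrier stand from the one at the level of the geometry? Take the levels in the same order. At B3LYP-D3(BJ)/def2-SVP, in electronic energy, the D3(BJ) dispersion term lowers the barrier, counted from the separated molecules, by 10.8 kcal/mol. For the change of basis set, with B3LYP-D3(BJ)/def2-SVP as the reference, B3LYP-D3(BJ)/def2-TZVP//B3LYP-D3(BJ)/def2-SVP gives a barrier, counted from the separated molecules, that is 8.7 kcal/mol higher, in electronic energy in the gas phase. For the next functional, with B3LYP-D3(BJ)/def2-SVP as the reference, M06-2X/6-311+G(d,p)//B3LYP-D3(BJ)/def2-SVP gives a barrier, counted from the separated molecules, that is 5.2 kcal/mol higher, in electronic energy in the gas phase. And for the remaining level, with B3LYP-D3(BJ)/def2-SVP as the reference, PBE0-D3(BJ)/def2-SVP//B3LYP-D3(BJ)/def2-SVP moves the barrier, counted from the separated molecules, by no more than 0.3 kcal/mol, in electronic energy in the gas phase: the two values count as about the same. Outside that comparison, for steps of this kind the more reliable ωB97M-V/def2-TZVP puts the reaction energy about 12 kcal/mol higher than M06-2X/6-311+G(d,p) does, which would make it about -37 kcal/mol for this step. ωB97M-V/def2-TZVP also gives this step a barrier of 19.3 kcal/mol.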